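`CN(C)[C:3]([O:6][C@H:1](C=O)[CH:5]=[CH2:2])=[CH2:4]`

C4-C2 has to be made and O6-C1 has to be broken in `CN(C)[C:3]([O:6][C@H:1](C=O)[CH:5]=[CH2:2])=[CH2:4]>>CN(C)[C:3](=[O:6])[CH2:4][CH2:2]/[CH:5]=[CH:1]/C=O`. As drawn, from left to right, this step is a Claisen-type [3,3]-sigmatropic rearrangement of an allyl vinyl or allyl aryl ether, sulfide or amine. The reactant is a single open-chain molecule. C3 carries the dimethylamino group, O6 and a double bond to C4, a methylene end. O6 links C3 to C1, and C1 is a stereocentre bearing a hydrogen, an aldehyde group and C5. C5 bears a hydrogen and a double bond to C2, the second methylene end. Read from one methylene end to the other, the chain runs C4, C3, O6, C1, C5, C2: six atoms, with a double bond at each end and O6-C1 as the middle bond. The two methylene ends are the atoms that have to meet. One bond forms, C4-C2, and one breaks, O6-C1. In the same step, C3-O6 rises to a double bond and C1-C5 rises to a double bond, while C4-C3 drops to a single bond and C5-C2 drops to a single bond. The aldehyde group and the dimethylamino group stay as they are, with no bond of theirs on the list of changes. What is new in the product is a dimethylamide group at C3, with O6 as its carbonyl oxygen, a C4-C2 link between two methylene groups, and a C1-C5 double bond, drawn trans, that puts the aldehyde group on an alkene carbon. At the saddle point in the calculation, the reacting atoms form a ring of six atoms, a boat, with the aldehyde group s-cis to the forming C1-C5 double bond. Electronic energies in the gas phase, barriers from the reactant at its lowest located minimum; both levels on geometries from B3LYP-D3(BJ)/def2-SVP. Between B3LYP/def2-SVP and B3LYP-D3(BJ)/def2-SVP this step's barrier moves by -3.5 kcal/mol: from 21.6 kcal/mol to 18.1 kcal/mol. Of its class 2,091 steps are computed alike: for them that move has a median of -3.3 kcal/mol, and eight of ten lie between -5.2 kcal/mol and -1.6 kcal/mol: this step lies inside that span. Add the class's median to a barrier at B3LYP/def2-SVP: in eight of ten or more of these steps the sum lay within 1.9 kcal/mol of the barrier at B3LYP-D3(BJ)/def2-SVP; on a next step of the class allow for as much. This step's own sum, 18.3 kcal/mol, misses its barrier at B3LYP-D3(BJ)/def2-SVP by 0.2 kcal/mol: within the allowance.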